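Which groups sit on or next to the reacting atoms in the step as drawn? The structures are `CC(=O)O/[CH:7]=[CH:5]/[CH:2]=[CH:8]/C.N#C[C:1]#[CH:4]>>CC(=O)O[C@H:7]1[CH:5]=[CH:2][C@@H:8](C)[C:1](C#N)=[CH:4]1`.

The step drawn here, read from left to right, is a Diels-Alder reaction with an alkyne as the dienophile.

What does the diene carry? In `C/[CH:8]=[CH:2]/[CH:5]=[CH:7]/OC(C)=O` the four diene carbons run C7, C5, C2, C8, with double bonds at C5-C7 and C8-C2, both drawn trans. An acetoxy group sits on C7, joined through its ester oxygen, and a methyl group sits on C8. Each of these two end carbons also bears one hydrogen. The inner carbons, C5 and C2, bear one hydrogen each and nothing else.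

What does the alkyne carry? In `[CH:4]#[C:1]C#N` the triple bond is C1-C4. C1 bears a cyano group, and C4 bears a hydrogen.

Which atoms of the two molecules join? The methyl-bearing end of the diene meets the cyano-bearing end of the alkyne: C8-C1 forms. The acetoxy-bearing end meets the hydrogen-bearing end: C7-C4 forms. Two bonds form, and none breaks.

What becomes of the bonds already present? C2-C5, single as drawn in the diene, rises to a double bond. C8-C2 and C5-C7 each drop to a single bond. C1-C4 drops to a double bond. The bonds within the acetoxy, methyl and cyano groups stay as drawn.

What is new in the product? In `CC(=O)O[C@H:7]1[CH:5]=[CH:2][C@@H:8](C)[C:1](C#N)=[CH:4]1` a six-membered carbon ring has closed, with two ring double bonds. C7 and C8 are now stereocentres, and the cyano group stands on a ring double bond.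

Gas phase, electronic energies, barriers from the separated molecules; the geometries come from B3LYP-D3(BJ)/def2-SVP. 10.7 kcal/mol at B3LYP-D3(BJ)/def2-SVP, 13.6 kcal/mol at B3LYP-D3(BJ)/def2-TZVP: this step's barrier moves by +2.9 kcal/mol between the two. The 78 steps of its class computed alike show +2.5 kcal/mol in the median for that change, eight of ten between +1.6 kcal/mol and +3.1 kcal/mol: this step lies inside that span. What to allow for on a next step of this class computed alike: 0.9 kcal/mol around the barrier at B3LYP-D3(BJ)/def2-SVP with the class's median added, as in eight of ten or more of these steps. Held against this step: the sum, 13.2 kcal/mol, lies 0.4 kcal/mol from the barrier at B3LYP-D3(BJ)/def2-TZVP, 13.6 kcal/mol: inside the allowance.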